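Start with what is drawn. On the left stands `[BH3-:7][NH3+:6]`, with H7 on boron B7 and H6 on nitrogen N6. Beside it stands the imine `C/[N:3]=[CH:4]/c1ccco1`, whose N3 carries a methyl group and whose C4 carries a furan ring. On the right are `C[NH:3][CH2:4]c1ccco1` and `[BH2:7][NH2:6]`. H6 moves to N3 and H7 moves to C4. Two bonds form, H6-N3 and H7-C4, and two break, H6-N6 and B7-H7. C4-N3 drops to a single bond.

As drawn, from left to right, this step is a transfer of two hydrogens from an amine borane to an imine.

The forecaster pictured both hydrogens moving in one cyclic passage. The forecaster reasoned that H7 would reach the electrophilic C4 as a hydride, and that the acidic H6 would be taken up by the basic N3. The forecaster argued that the two transfers would reinforce each other, and that little charge separation would develop. It expected the barrier to stay below that of a stepwise hydride transfer. The forecaster reasoned that the whole step should run clearly downhill. It thought that the conjugation lost from the furan ring would trim that gain and add a little to the barrier.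

To put numbers on the step, what follows is electronic energy at ωB97M-V/def2-TZVP on geometries from B3LYP-D3(BJ)/def2-SVP in the gas phase wherever nothing else is named, with each barrier counted from the separated molecules. For the climb itself the calculation finds a 13.8 kcal/mol barrier in electronic energy above the separated molecules at ωB97M-V/def2-TZVP//B3LYP-D3(BJ)/def2-SVP in the gas phase. The blind forecast of 22.0 kcal/mol for the barrier in electronic energy above the separated molecules at ωB97M-V/def2-TZVP//B3LYP-D3(BJ)/def2-SVP in the gas phase lies 8.2 kcal/mol over the calculated value. The whole step, from the two reagents to the two products, comes to a reaction energy of -26.6 kcal/mol in electronic energy between the separate, relaxed molecules of the two sides at ωB97M-V/def2-TZVP//B3LYP-D3(BJ)/def2-SVP in the gas phase. The blind forecast of -15.0 kcal/mol for the reaction energy in electronic energy between the separate, relaxed molecules of the two sides at ωB97M-V/def2-TZVP//B3LYP-D3(BJ)/def2-SVP in the gas phase lies 11.6 kcal/mol over the calculated value.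

Now the starting point of the count. The same saddle point also carries a 22.8 kcal/mol barrier in electronic energy above the complex of the two partners at ωB97M-V/def2-TZVP//B3LYP-D3(BJ)/def2-SVP in the gas phase. Counted from the complex of the two partners the barrier in electronic energy at B3LYP-D3(BJ)/def2-SVP in the gas phase is 13.1 kcal/mol higher than counted from the separated molecules. Keep basis-set superposition in mind: with a double-zeta basis, partners that sit close use each other's basis functions, so the complex and the saddle point both come out a few kcal/mol too low relative to the separated molecules.

Next, the same structures at other levels. Keeping the structures of the saddle point and of the minima on both sides as B3LYP-D3(BJ)/def2-SVP gave them, the barrier in electronic energy above the separated molecules in the gas phase is 6.7 kcal/mol at B3LYP-D3(BJ)/def2-SVP, 11.4 kcal/mol at M06-2X/6-31G(d), 8.0 kcal/mol at PBE0-D3(BJ)/def2-TZVP, 8.8 kcal/mol at ωB97X-D/def2-SVP and 13.8 kcal/mol at ωB97M-V/def2-TZVP. Set against the geometry's own level, in electronic energy in the gas phase, the change from B3LYP-D3(BJ)/def2-SVP to M06-2X/6-31G(d)//B3LYP-D3(BJ)/def2-SVP raises the barrier, counted from the separated molecules, by 4.8 kcal/mol. In the same way, in electronic energy in the gas phase, the change from B3LYP-D3(BJ)/def2-SVP to PBE0-D3(BJ)/def2-TZVP//B3LYP-D3(BJ)/def2-SVP raises the barrier, counted from the separated molecules, by 1.3 kcal/mol. The third comparison runs alike: in electronic energy in the gas phase, the change from B3LYP-D3(BJ)/def2-SVP to ωB97X-D/def2-SVP//B3LYP-D3(BJ)/def2-SVP raises the barrier, counted from the separated molecules, by 2.2 kcal/mol.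

Two continuum models of each of two solvents come last. Going from the gas phase to a conductor-like polarizable continuum model of acetonitrile at B3LYP-D3(BJ)/def2-SVP, in electronic energy, raises the barrier, counted from the separated molecules, by 9.1 kcal/mol, and going from the gas phase to the SMD (solvation model based on density) continuum model of acetonitrile at B3LYP-D3(BJ)/def2-SVP, in electronic energy, raises the barrier, counted from the separated molecules, by 9.3 kcal/mol. Going from the gas phase to a conductor-like polarizable continuum model of toluene at B3LYP-D3(BJ)/def2-SVP, in electronic energy, raises the barrier, counted from the separated molecules, by 5.2 kcal/mol, and going from the gas phase to the SMD (solvation model based on density) continuum model of toluene at B3LYP-D3(BJ)/def2-SVP, in electronic energy, raises the barrier, counted from the separated molecules, by 4.9 kcal/mol.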